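`C[O:2][CH:8](N)[CH:3](C)[OH:9]`

Start with the two neighbouring carbons in the drawing, C8 and C3, each of which carries an oxygen: `C[O:2][CH:8](N)[CH:3](C)[OH:9]>>C[O:2][CH:3](C)[CH:8](N)[OH:9]`. The steps of one class all share one pattern of changing bonds between the same elements; in this step two carbon-oxygen bonds form and two carbon-oxygen bonds break; the members are steps that start from one molecule, taken from two public data sets and computed anew. Of a structure only the changing bonds, and which of them have an atom in common, decide on membership; 9 non-hydrogen atoms is the largest member's size. The reactant is a neutral open chain of three carbons, with C8 at one end, C3 in the middle and a methyl group at the other end. C8 bears the methoxy group through O2, an amino group and one hydrogen, so this carbon holds both a nitrogen and an oxygen. C3 bears the hydroxyl group through O9, the methyl group and one hydrogen. O2 carries a methyl group as its second substituent, and O9 carries a hydrogen. The step breaks C8-O2 and C3-O9, two of the carbon-oxygen bonds of the reactant. In the same step, C8-O9 forms and C3-O2 forms, and each oxygen is handed across to the neighbouring carbon. At the saddle point, C8, O9, C3 and O2 make up a ring of four atoms. In the product, C3 bears the methoxy group through O2, and C8 bears the hydroxyl group through O9, next to its amino group. Geometries from B3LYP-D3(BJ)/def2-SVP; on them electronic energies in the gas phase, barriers from the minimum at the reactant end of the path. The barrier of this step: 86.7 kcal/mol at M06-2X/def2-TZVP; 80.9 kcal/mol at ωB97M-V/def2-TZVP; the move, -5.8 kcal/mol. That move has a median of -5.4 kcal/mol in its class (127 steps computed alike) and runs from -6.3 kcal/mol to -3.8 kcal/mol in eight of ten: this step lies inside that span. An estimate for a next step of the class computed alike: its barrier at M06-2X/def2-TZVP and the class's median on top, 1.6 kcal/mol either way, for the barrier at ωB97M-V/def2-TZVP; eight of ten or more of the counted steps bear that out. If nothing is added, this step's barrier at M06-2X/def2-TZVP is 5.8 kcal/mol off the one at ωB97M-V/def2-TZVP; once the median is added the distance is 0.4 kcal/mol (the sum: 81.3 kcal/mol): within the allowance. This step is itself among the 127 steps counted.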